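`c12ccc[n:7]c2c(CNCC2(S(C)(=O)=O)CC2)ccc1Br.[CH3:8][Cl:5]`

Two bonds concern us on this board, N7-C8 and C8-Cl5, and we draw the reaction with those labels: `c12ccc[n:7]c2c(CNCC2(S(C)(=O)=O)CC2)ccc1Br.[CH3:8][Cl:5]>>CS(=O)(=O)C1(CC1)CNCc1c2c(c(Br)cc1)ccc[n+:7]2[CH3:8].[Cl-:5]`

N7-C8 is the new bond, between the ring nitrogen of the substrate and the methyl carbon of the chloromethane, and C8-Cl5 breaks. In the product N7 bears a positive charge and the chlorine stands alone as chloride. The drawing shows a halide displacement at carbon by a pyridine-type nitrogen. The bromine, the secondary amine and the methylsulfonyl group on its three-membered ring appear unchanged on both sides of the arrow.

Now we ask: how high is the saddle point between these two sides? Is that one number or several? What kind of energy do we quote, and from what zero do we count?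

We need a convention before we write any energy, and we take the setting: gas-phase electronic energy, with barriers counted from the separated molecules, where nothing else is named. Energies and coordinates were obtained with OrbMol v2, which is a neural network potential. For this step, the computation yields a 32.0 kcal/mol barrier above the separated molecules, in electronic energy. The barrier rests on a single initial conformer.

Next we ask what the barrier becomes once the vibrations enter the count. The treatment of low modes after Grimme gives each vibration an entropy between that of a harmonic oscillator and that of a free rotor, nearer the rotor the softer the vibration, while zero-point energy and enthalpy stay harmonic. In free energy (low modes after Grimme, at 298 K and 1 atm), the barrier counted from the separate molecules stands 13.7 kcal/mol higher than in electronic energy. The free-energy entry for the step is a 45.7 kcal/mol barrier above the separate molecules, in free energy.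

Then there is the zero itself. Up to here we count from the separate molecules; what happens if we count from the minimum that the two partners form with each other? Back in electronic energy, from the two partners' complex the electronic barrier is 6.4 kcal/mol higher than from the isolated molecules. That count gives a 38.4 kcal/mol barrier above the complex of both partners, in electronic energy. Turning to free energy once more, the same zero gives a 40.8 kcal/mol barrier above the complex of the two partners, in free energy. The potential imitates ωB97M-V/def2-TZVPD.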